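Bonds to track in `O=[S@:4]1[CH2:9][CH:7]=[CH:8][C@H:1](c2ccccc2Cl)[O:2]1>>O=[S:4]=[O:2].Clc1ccccc1/[CH:1]=[CH:8]\[CH:7]=[CH2:9]`: C9-S4 and C1-O2 break, and no pair of atoms that stands apart on the left ends up bonded on the right. The step drawn here, read from left to right, is a retro-hetero-Diels-Alder loss of sulfur dioxide from a sultine to a diene.

Left side: one molecule, the sultine, a six-membered ring. Its ring order is S4, C9, C7, C8, C1, O2, with O2 bonded back to S4. S4 is a stereocentre and carries an unlabelled oxygen by a double bond, besides its ring bonds to C9 and O2. C9 is a methylene carbon. C7 and C8 share the ring's double bond. C1 is a stereocentre too, holding one hydrogen and an ortho-chlorophenyl group.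

Right side: two molecules. S4 ends up in sulfur dioxide with both its oxygens, and O2-S4 rises to a double bond. The four carbons C9, C7, C8 and C1 make up the diene. C9-C7 rises to a double bond, C8-C1 rises to a double bond, and C7-C8 drops to a single bond. C9 is now the methylene end of the diene. The aryl ring on C1 stands cis to C7 across the C8-C1 double bond. Neither product has a stereocentre at S4 or C1.

The two levels differ in how the energy is computed, not in the structures: the geometries are those of B3LYP-D3(BJ)/def2-SVP; a reaction energy is the difference between the separate, relaxed molecules of the two sides; electronic energies in the gas phase are used throughout. For this step the calculation gives a reaction energy of 9.7 kcal/mol at M06-2X/def2-TZVP and of 8.3 kcal/mol at ωB97M-V/def2-TZVP: a shift of -1.4 kcal/mol. Among the 326 steps counted for this class, the same change of level shifts the reaction energy by -2.0 kcal/mol in the median, by -2.5 kcal/mol to -1.1 kcal/mol in eight of ten; among those counted, this step lies inside that span. On a further step of the class, the estimate of the reaction energy at ωB97M-V/def2-TZVP is the value at M06-2X/def2-TZVP less 2.0 kcal/mol, with a margin of 0.9 kcal/mol (how far that span reaches from its median); the margin is on the shift between the two levels alone, not on how accurate either level is. Worked on this step, 9.7 kcal/mol less 2.0 kcal/mol makes 7.7 kcal/mol, against 8.3 kcal/mol at ωB97M-V/def2-TZVP, a gap of 0.6 kcal/mol, inside the margin.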